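Notes to self on the fragmentation of `[H]/N=[C:5](/C)[N:3](N)[CH2:4][OH:9]`. The forecaster thought at once of a hydroxyl oxygen hopping from one carbon to another. From the drawing alone: O9 sits on the methylene carbon C4, C4 is bonded to N3, and N3 is bonded to the amidine carbon C5. In the products, `[CH2:4]=[N:3]N` and `[H]/N=[C:5](/C)[OH:9]`, the oxygen is on C5. So C5-O9 forms, N3-C5 breaks and C4-O9 breaks, while C4-N3 rises to a double bond. The reacting atoms C4, O9, C5 and N3 form a ring of four atoms at the transition state.

How the forecast went on from there. The forecaster reasoned that the lone pair on N3 should help O9 leave C4 by steadying positive charge on that carbon. It reasoned that C5 should take up the oxygen readily because of the imine nitrogen next to it. Against this, the forecaster argued that a ring this small would give poor orbital overlap, and that three bonds changing at once would cost energy. The barrier was expected to be set by the balance of that help and that cost. For the geometry, the forecaster pictured the oxygen roughly midway between the two carbons, with both partial bonds expected to be stretched beyond ordinary single bonds. C4-O9 was expected to be the longer of the two because the lone pair assists the departure. Bond making and bond breaking should advance side by side, the forecaster thought, so the transition state should lie centrally on the path.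

Now the calculation, geometry to start with. For the migrating oxygen's old bond, the optimised structures have a C4-O9 distance of 1.42 Å at the reactant end of the path and a C4-O9 distance of 1.87 Å at the transition state. On that stretched bond: the forecast of 1.95 Å for C4-O9 came out 0.08 Å too long, which counts as a hit. The new bond to the amidine carbon shows a C5-O9 distance of 1.78 Å, on the way to a C5-O9 distance of 1.36 Å at the product end of the path. The blind forecast of 1.85 Å for C5-O9 at the transition state came out 0.07 Å too long, which counts as a hit. The third bond of the set goes from an N3-C5 distance of 1.41 Å at the reactant end of the path to an N3-C5 distance of 1.88 Å at the transition state.

Next question: how far along is each bond? Convention to remember: bond orders are Wiberg bond orders in the IAO basis and charges are IAO charges, at B3LYP-D3(BJ)/def2-SVP. At the saddle point I find a C5-O9 bond order of 0.50 at the transition state, an N3-C5 bond order of 0.45 and a C4-O9 bond order of 0.43. The bond inside the hydrazone fragment has a C4-N3 bond order of 1.43. Averaged over the set, the three forming and breaking bonds have made 53% of their change in bond order on average. As for where the saddle point lies, the blind forecast that the transition state would be central holds: the transition state is central. Also worth noting that the path runs in one stage.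

Finally the energies. Convention again: barriers are counted from the minimum at the reactant end of the path; unless something else is named they are given in electronic energy, in the gas phase, at ωB97M-V/def2-TZVP//B3LYP-D3(BJ)/def2-SVP. The two ends of the path are separated by a reaction energy of 5.2 kcal/mol in electronic energy between the minima at the two ends of the path at ωB97M-V/def2-TZVP//B3LYP-D3(BJ)/def2-SVP in the gas phase. The climb comes out as a barrier of 73.0 kcal/mol in electronic energy above the minimum at the reactant end of the path at ωB97M-V/def2-TZVP//B3LYP-D3(BJ)/def2-SVP in the gas phase. For the height, the blind forecast of 38.0 kcal/mol for the barrier in electronic energy above the minimum at the reactant end of the path at ωB97M-V/def2-TZVP//B3LYP-D3(BJ)/def2-SVP in the gas phase came out 35.0 kcal/mol too low.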